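`[H]/[O+:9]=[C-:5]\[CH:3](C)[C:4](=O)C(C)C`

The bonds to be made and broken are named by the labels C3, C4, C5 and O9 in `[H]/[O+:9]=[C-:5]\[CH:3](C)[C:4](=O)C(C)C>>CC(C)[C:4](=O)/[C:5]([OH:9])=[CH:3]\C`. A class here gathers steps in which the same bonds change; in this step a carbon-carbon bond forms, a carbon-carbon bond breaks, a carbon-carbon single bond becomes a double bond and a carbon-oxygen double bond becomes a single bond; its fellow members are steps that start from one molecule, from a public data set, recomputed here. Of a structure only the changing bonds, and which of them have an atom in common, decide on membership; 10 non-hydrogen atoms is the largest member's size.

The reactant is one open-chain molecule built around C3, a carbon that bears one hydrogen, a methyl group and two further carbons, C4 and C5. C4 is a ketone carbon: it carries a doubly bonded oxygen and an isopropyl group. C5 is a two-connected carbon with a formal negative charge, joined by a double bond to O9, which carries one hydrogen and a formal positive charge. C4 and C5 share C3 as a neighbour and have no bond to each other. C4-C5 forms and C4-C3 breaks, and the isopropyl ketone unit then stands on C5 in place of C3. C5-O9 drops to a single bond, and C5-C3 rises to a double bond. At the saddle point three of the four labelled atoms form a ring, and the other labelled atom lies outside it. In the product, C5 bears a hydroxyl group through O9, the ketone carbon C4 and a double bond to C3, while C3 bears a hydrogen and a methyl group; both formal charges are gone.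

One level throughout, B3LYP-D3(BJ)/def2-SVP, gas phase, geometries and harmonic frequencies included; in this class one molecule passes through the saddle point; each barrier is taken from the minimum at the reactant end of the path. The energy that vibrations keep at absolute zero, the zero-point energy, differs between starting point and saddle point: that difference is added to the electronic barrier. With zero-point energy the barrier of this step reads 15.7 kcal/mol, in electronic energy 16.7 kcal/mol: they differ by the correction, -1.0 kcal/mol. 46 of this class's steps give a median correction of -1.1 kcal/mol; their middle four fifths span -1.9 kcal/mol to -0.7 kcal/mol; the step told here lies inside that range. With 1.1 kcal/mol taken off, the electronic barrier met the barrier with zero-point energy within 0.8 kcal/mol in at least four of five counted steps; the same serves for a further step of the class. On this step the rule predicts 15.6 kcal/mol, the calculation finds 15.7 kcal/mol, 0.1 kcal/mol away, inside the margin.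

How often such an estimate holds was counted on some computed cases of the class; for further cases it may hold less often.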